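`O=Cc1cccc(-[c:7]2[n:4][s:5][c:9](=O)[o:3]2)c1`

Notes to self: one five-membered ring, one step. Read the drawing before anything else. C7 carries an aryl ring, and that aryl ring has an aldehyde group meta to the bond to C7. C7 also sits in the five-membered ring, between N4 and O3. Going round from N4, the ring runs through S5 to C9. C9 bears a carbonyl oxygen outside the ring, and O3 closes the ring back onto C7. Count the ring atoms: C7, N4, S5, C9, O3, five in all. So the neighbours of the reacting atoms are easy to list: the aryl group on C7, the carbonyl oxygen on C9, and nothing on N4 or S5 beyond their ring bonds.

The reaction as drawn: `O=Cc1cccc(-[c:7]2[n:4][s:5][c:9](=O)[o:3]2)c1>>O=Cc1cccc([C:7]#[N+:4][S-:5])c1.O=[C:9]=[O:3]`.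

As drawn, from left to right, this step is a loss of carbon dioxide from a 1,3,4-oxathiazol-2-one to a nitrile sulfide.

Reading the two sides against each other, C7-O3 and S5-C9 break, so the ring opens at two places. C7-N4 ends up drawn as a triple bond and C9-O3 as a double bond. On the right of the arrow, C7, N4 and S5 stay joined in a chain with the aryl ring still on C7, a formal plus on N4 and a formal minus on S5. C9, O3 and the carbonyl oxygen leave as carbon dioxide. The aldehyde group is untouched in the drawing.

The forecaster reasoned that the barrier would depend on how much of the two ring bonds would have to go before the new multiple bonds developed. It argued that losing carbon dioxide would not lower the barrier much because the nitrile sulfide would be high in energy. The forecaster thought S5-C9 would be the weakest bond in the ring, since it would join a large soft sulfur to a carbonyl carbon. It reasoned that C9 would gain its second double bond to oxygen as S5-C9 stretched. The forecaster expected C7-O3 to be stronger and to let go only once the triple bond could form. It concluded that S5-C9 should change ahead of C7-O3. It pictured one stage with no intermediate. The forecaster also expected the transition state to sit centrally, with both ring bonds partly broken. It guessed a figure for the barrier from this reasoning alone.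

Now the path. Unless something else is named, an energy here is an electronic energy at B3LYP-D3(BJ)/def2-SVP in the gas phase, and a barrier is counted from the minimum at the reactant end of the path. Charges are IAO charges and bond orders are Wiberg bond orders in the IAO basis. C7-O3 and S5-C9 are the two things to watch from here on. Look at the ring here: at 2% of the stretch of the path in which the bonds change the electronic energy at B3LYP-D3(BJ)/def2-SVP in the gas phase is 6.0 kcal/mol above the minimum at the reactant end of the path, with C7-O3 at 1.45 Å (bond order 0.96), S5-C9 at 1.85 Å (0.97).

Next question: do the two ring bonds change together or one after the other? Each bond gets its own marker on the stretch. C7-O3 is half changed at 33% of the stretch of the path in which the bonds change, and S5-C9 is half changed at 48% of that stretch. The sequence: the blind forecast that S5-C9 would change before C7-O3 along the path does not hold: along the path C7-O3 changes before S5-C9.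

Where does the transition state lie? The transition state comes at 49% of the stretch of the path in which the bonds change. At the transition state, C7-O3 is further along than S5-C9. The blind forecast that the transition state would be central does not hold: judged by how far the bond changes have come, the transition state is late.

How high is it? The computed path has a barrier of 34.5 kcal/mol in electronic energy above the minimum at the reactant end of the path at B3LYP-D3(BJ)/def2-SVP in the gas phase. Beside that stands a barrier of 42.4 kcal/mol in electronic energy above the minimum at the reactant end of the path at ωB97M-V/def2-TZVP//B3LYP-D3(BJ)/def2-SVP in the gas phase. For the height, the blind forecast of 32.0 kcal/mol for the barrier in electronic energy above the minimum at the reactant end of the path at B3LYP-D3(BJ)/def2-SVP in the gas phase lies 2.5 kcal/mol under the calculated value.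

And the shape of the path? The blind forecast that the path would run in one stage holds: the path has a single stage.

Now back to the two ring bonds just beyond the saddle point: at 50% of the stretch of the path in which the bonds change the electronic energy at B3LYP-D3(BJ)/def2-SVP in the gas phase is 34.6 kcal/mol above the minimum at the reactant end of the path, with C7-O3 at 2.06 Å (bond order 0.26), S5-C9 at 2.22 Å (0.50). At 50% of that stretch the path is not yet at its end: the energy there lies 25.8 kcal/mol above the minimum at the product end of the path. The whole path has a reaction energy of 8.8 kcal/mol in electronic energy between the minima at the two ends of the path at B3LYP-D3(BJ)/def2-SVP in the gas phase. On the same geometries the more reliable ωB97M-V/def2-TZVP gives this step a reaction energy of +18.0 kcal/mol.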